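Student: How close can somebody come to the barrier and the transition-state geometry of this cycloaddition from the drawn structures alone?

Let us begin with what the forecaster could see. It had the two drawn reactants, the drawn product, the list of bonds that change, and the method for which the answer was wanted. It had no energy, no length and no orbital energy from the calculation. The whole reaction reads `[CH:9]#[N+:2][O-:5].COC(=O)[C:8]#[C:7]C(F)(F)F>>COC(=O)[c:8]1[o:5][n:2][cH:9][c:7]1C(F)(F)F`, and partner A is `[CH:9]#[N+:2][O-:5]`, which bears N2, O5 and C9, and partner B is `COC(=O)[C:8]#[C:7]C(F)(F)F`, which bears C7 and C8. From the drawing alone anyone can follow the bookkeeping. C9 is the carbon end of the three-atom chain C9, N2, O5, and O5 is its oxygen end. C7 is the alkyne carbon that carries the trifluoromethyl group, and C8 is the alkyne carbon that carries the ester group. C9-C7 forms and O5-C8 forms, so a ring of five atoms closes, with both substituents kept on neighbouring ring carbons.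

Now the reasoning. The forecaster mistook the carbon end of partner A for its more nucleophilic end, which in a nitrile oxide is the oxygen, and on that premise it reasoned that the oxygen end is the less reactive one. It therefore expected the carbon-oxygen contact to be the longer of the two at the saddle point. The forecaster judged the alkyne to be electron-poor, since both of its substituents should pull electron density away. It thought that partner A would act as the donor through its filled orbital toward the empty orbital of partner B. The forecaster argued that the ester group would polarise the triple bond toward C7, so that C9, the supposed nucleophilic end, should find its best target there. On the barrier, the forecaster assumed that an alkyne would react somewhat more slowly than an alkene. It expected the double activation and the unsubstituted partner A to keep the climb small all the same. The trifluoromethyl group, in the forecaster's view, would add little to it. Finally, the forecaster concluded that the reaction would release much energy, since a very stable ring should result, and it expected from this an early saddle point with both new bonds still long.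

Then the computed geometry, bond by bond. The optimised saddle point, where the reacting atoms form a ring of five, has a C9-C7 distance of 2.16 Å at the transition state. On that carbon-carbon contact, the forecast of 2.25 Å for C9-C7 came out 0.09 Å too long, which counts as a hit. The other contact of the same structure comes out as an O5-C8 distance of 2.44 Å. The forecast of 2.55 Å for O5-C8 came out 0.11 Å too long, which counts as a hit.

The next question is how far the bonding has come at that point, and that needs a definition: charges are IAO charges and bond orders are Wiberg bond orders in the IAO basis, at B3LYP-D3(BJ)/def2-SVP. By this measure C9-C7 has made 22% of its change in bond order at the transition state, and O5-C8 has made 14% of its change in bond order. In the calculation, the two forming bonds have made 18% of their change in bond order on average. As to where the saddle point lies on the path, the blind forecast that the transition state would be early holds: the saddle point is early.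

What remains is the height of the climb. A convention comes before it: energies are given in electronic energy at ωB97M-V/def2-TZVP//B3LYP-D3(BJ)/def2-SVP in the gas phase, unless something else is named, and a barrier is counted from the complex of the two partners. The calculation finds a 15.3 kcal/mol barrier in electronic energy above the complex of the two partners at ωB97M-V/def2-TZVP//B3LYP-D3(BJ)/def2-SVP in the gas phase. For this quantity, the blind forecast of 10.5 kcal/mol for the barrier in electronic energy above the complex of the two partners at ωB97M-V/def2-TZVP//B3LYP-D3(BJ)/def2-SVP in the gas phase came out 4.8 kcal/mol too low.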